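Take this step with me: `CC(=O)[C:5]#[N+:9][N-:3]C.C1COC([C:2]#[N:8])O1>>CC(=O)[c:5]1[n:9][n:3](C)[c:2](C2OCCO2)[n:8]1`. As drawn, from left to right, this step is a 1,3-dipolar cycloaddition of a nitrile imine to a nitrile.

Which bonds have to be made? Two: C5-N8 and N3-C2. And which are gone? No pair of atoms comes apart; the triple bonds drawn at C5-N9 and N8-C2 are replaced by bonds of the new ring. What are you looking at on the left? The nitrile imine `C[N-:3][N+:9]#[C:5]C(C)=O` is an open chain, with a formal plus charge on N9 and a formal minus charge on N3. Its C5 carries an acetyl group, and its N3 carries a methyl group. What about its partner? That is the nitrile `[N:8]#[C:2]C1OCCO1`, where C2 is attached to a dioxolane ring, at the ring carbon lying between the two oxygens. Now read the right side, `CC(=O)[c:5]1[n:8][c:2](C2OCCO2)[n:3](C)[n:9]1`. You find one new ring of five atoms, running C5, N9, N3, C2, N8 and back to C5, and the drawing shows no formal charges. The acetyl group is on C5, the methyl group on N3 and the dioxolane ring on C2, while N8 and N9 bear no substituent.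

Only the level of the energy changes: the geometries are those of B3LYP-D3(BJ)/def2-SVP; reaction energies are differences between the separate, relaxed molecules of the two sides; the energies are electronic, in the gas phase. This step's reaction energy reads -85.3 kcal/mol at M06-2X/def2-TZVP and -88.6 kcal/mol at ωB97M-V/def2-TZVP: the reaction energy shifts by -3.3 kcal/mol. For this class (63 counted steps), the shift has a median of -2.6 kcal/mol, eight of ten from -3.4 kcal/mol to -1.9 kcal/mol; this step is among those counted and lies inside that span. For a further step of this class, take 2.6 kcal/mol off the value at M06-2X/def2-TZVP, and the result estimates its reaction energy at ωB97M-V/def2-TZVP, allowing 0.8 kcal/mol (how far the span above reaches from its median); the margin tells how well the one level can stand in for the other in this class, not how accurate either is. For this step the rule yields -85.3 kcal/mol less 2.6 kcal/mol, that is -87.9 kcal/mol; the value computed at ωB97M-V/def2-TZVP is -88.6 kcal/mol; 0.7 kcal/mol apart, inside the margin.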